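The bonds that have to be made and broken are read off the drawn reaction `CCCC[C:4]#[CH:7].C[BH:9]C>>CCCC[C:4](=[CH2:7])[B:9](C)C`: C4-B9 and C7-H9 are new on the product side, and B9-H9 is gone. As drawn, from left to right, this step is a hydroboration of an alkyne by a free monomeric borane, boron and hydrogen adding to one side over four centres. The reactant side holds two molecules. The alkyne `CCCC[C:4]#[CH:7]` is a terminal one: its triple bond joins C4, which carries the butyl chain, to C7, which carries one hydrogen. The borane `C[BH:9]C` is dimethylborane, and B9 carries H9 and two methyl groups. The product side holds one molecule, the alkenylborane `CCCC[C:4](=[CH2:7])[B:9](C)C`. The two new bonds end on different carbons of the former triple bond: B9 stands on C4, the inner carbon with the butyl chain, and the former H9 stands on C7, the outer carbon. C7 is a terminal methylene carbon in the product, with the former H9 beside the hydrogen it carried in the alkyne. At B9, C4 takes the place of H9, and the boron has three bonds on each side. The bond C4-C7, triple in the alkyne, is drawn double in the product. The geometries, the harmonic frequencies and the energies all come from one level, B3LYP-D3(BJ)/def2-SVP in the gas phase; each reaction energy is the difference between the separate, relaxed molecules of the two sides: what the product side has, less what the reactant side has; in this class two molecules become one; each species counts as an ideal gas at 1 atm, 298.15 K. For this step the calculation gives a reaction energy of -50.7 kcal/mol in electronic energy and of -35.6 kcal/mol in free energy: its correction is +15.1 kcal/mol. By itself the entropy term is +11.3 kcal/mol: of two molecules' translation and rotation only one molecule's is left in the product; beside the entropy term stands +3.8 kcal/mol of zero-point energy and thermal enthalpy. Across all classes, over 22,021 computed steps in which two molecules become one (none larger than 28 non-hydrogen atoms), the median correction is +18.1 kcal/mol, four in five from +16.1 kcal/mol to +19.7 kcal/mol; for a similar step of a class not counted here: add 18.1 kcal/mol to its electronic reaction energy; margin 2.0 kcal/mol. That count is mostly of cycloadditions, though, and a whole class of any kind can lie outside its margin, often at about 15 kcal/mol. In this class by itself 104 steps are counted: a median correction of +15.4 kcal/mol, with four in five from +13.8 kcal/mol to +16.6 kcal/mol; the step told here stands inside that range. The reaction energy in free energy of a further step of this class is estimated by its electronic reaction energy plus 15.4 kcal/mol, the margin being 1.6 kcal/mol (how far that range reaches from its median); such a margin covers the correction alone and says nothing of how accurate either reaction energy is. For this step the count of molecules alone leads to -32.6 kcal/mol, the calculation to -35.6 kcal/mol: a gap of 3.0 kcal/mol, outside the count's margin of 2.0 kcal/mol. The class's rule on this step: -50.7 kcal/mol plus 15.4 kcal/mol gives -35.3 kcal/mol, 0.3 kcal/mol from the computed -35.6 kcal/mol, inside the class's margin of 1.6 kcal/mol; on this step the class's rule is the closer of the two.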